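Let us put on the board what the forecaster could see, and what not. It could see the reactant `C1O[CH2:8][CH:4]=[C:2]1[CH3:9]` and the products `C1O[CH:8]=[CH:4][C:2]1=[CH2:9]` and `[H][H]`, and it was given the bonds that change. It saw no computed number at all.

We read the structures ourselves. The reactant has a five-membered ring with one oxygen. C8 is bonded to that oxygen, bears H8 and is bonded to C4. C4 is double-bonded to C2, and C2 carries the methyl carbon C9 with H9. Between reactant and products C9-H9 breaks, C8-H8 breaks, and H9-H8 forms. As drawn, C9-C2 rises to a double bond, C2-C4 drops to a single bond, and C4-C8 rises to a double bond. The reacting atoms C8, C4, C2, C9, H9 and H8 close a ring of six at the transition state.

Now the forecast. The forecaster reasoned that hydrogen loss which gives an aromatic product was the fair reference case. It expected a larger barrier here, since the diene product would lack that stabilisation. The forecaster argued that the geometry would add to the cost. It reasoned that the exocyclic angle of the small ring would splay the methyl group away from C8, so that the two hydrogens would have to reach toward each other. On the lengths, the forecaster thought that the oxygen lone pair next to C8 would stabilise positive character there, so that H8 could leave as a hydride-like atom. C8-H8 should then be the more stretched bond, and C9-H9 should be stretched less, with H9 as the proton-like partner. The forecaster concluded that the transition state would be late, because it expected an endothermic step with both carbon-hydrogen bonds substantially broken.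

The data set of Grambow, Pattanaik and Green gives the saddle point and the energies at ωB97X-D3/def2-TZVP: electronic energies in the gas phase, each side as the set optimised it, the molecules of a side together as one complex. Ours, at B3LYP-D3(BJ)/def2-SVP on the set's geometries, are the bond orders (Wiberg, IAO basis), the IAO charges and any energy named at that level. The set checked that the motion of the imaginary mode fits the bonds that change, and it reports no path followed down from the saddle point.

We begin with the methyl side. The reactant has a C9-H9 distance of 1.09 Å in the reactant, and the saddle point has a C9-H9 distance of 1.43 Å at the transition state. On this bond, the forecast of 1.45 Å for C9-H9 is 0.02 Å longer than the calculated value and counts as a hit.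

Next the carbon beside oxygen. There we find a C8-H8 distance of 1.10 Å in the reactant, set against a C8-H8 distance of 1.59 Å at the transition state. The forecast of 1.65 Å for C8-H8 is 0.06 Å longer than the calculated value and counts as a hit.

The two hydrogens themselves show an H9-H8 distance of 1.08 Å, beside an H9-H8 distance of 0.75 Å in the products' complex. The mode at the saddle point has a single imaginary frequency of 1875i cm-1.

How far has each bond come in bond order? For the two bonds to carbon: C9-H9 has made 48% of its change in bond order at the transition state, and C8-H8 has made 58% of its change in bond order. For the new bond, H9-H8 has made 43% of its change in bond order. The carbon skeleton shows C9-C2 with a bond order of 1.37, C2-C4 with a bond order of 1.43 and C4-C8 with a bond order of 1.36. We also note that on average the three forming and breaking bonds stand at 50% of their change in bond order, with a synchronicity of 0.92 at the transition state. As to where the saddle point lies, the blind forecast that the transition state would be late does not hold: the saddle point is central.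

The energies come at the end of our board. The computed step has a reaction energy that comes to 32.1 kcal/mol. For the way back there is a reverse barrier above the products' complex that comes to 61.1 kcal/mol. In the forward direction the calculation finds a barrier of 93.3 kcal/mol above the reactant. Against that value, the blind forecast of 90.0 kcal/mol for the barrier lies 3.3 kcal/mol under the calculated value.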